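Methyl groups and one trifluoroacetyl group are what sit on or next to the reacting atoms in this step: `C/[N:2]=[N+:1](\C)[N-:4]C(=O)C(F)(F)F.C[C:3]#[C:6]C>>C[N:2]1[N:1](C)[N:4](C(=O)C(F)(F)F)[C:6](C)=[C:3]1C`.

As drawn, from left to right, this step is a 1,3-dipolar cycloaddition of an azimine to an alkyne.

What stands on the left-hand side? The azimine is an open chain of three nitrogens, N2, N1 and N4. N2 carries a methyl group and is double-bonded to N1. N1, the middle atom, carries a second methyl group and a formal positive charge. N4, at the other end of the chain, carries a formal negative charge and is bonded to the carbonyl carbon of the trifluoroacetyl group. The alkyne is a chain of four carbons, with the triple bond C3-C6 in its middle and one methyl group on each of C3 and C6.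

What stands on the right-hand side? One neutral molecule, with no formal charge on any atom. Its ring has five atoms, in the order N2, N1, N4, C6, C3, and C3 closes back onto N2.

Which bonds are new? Two bonds form: N2-C3 and N4-C6.

Which bonds are gone? No pair of atoms bonded on the left is parted on the right. N2-N1 drops to a single bond, and C3-C6, triple on the left, is a double bond on the right.

What sits at each end of the new bonds? N2-C3 joins a nitrogen bearing a methyl group to a carbon bearing a methyl group. N4-C6 joins the nitrogen bearing the trifluoroacetyl group to a carbon bearing a methyl group.

A reaction energy is the difference between the separate, relaxed molecules of the two sides; both levels are run on one set of geometries, from B3LYP-D3(BJ)/def2-SVP; the energies are electronic, in the gas phase.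

This step's reaction energy reads -64.0 kcal/mol at B3LYP-D3(BJ)/def2-SVP and -52.9 kcal/mol at B3LYP-D3(BJ)/def2-TZVP: a shift of +11.1 kcal/mol.

Over 413 counted steps of this class, the median shift is +9.5 kcal/mol, with eight of ten between +7.8 kcal/mol and +11.4 kcal/mol; this step, one of those counted, lies inside that span.

For a further step of this class, the estimate of the reaction energy at B3LYP-D3(BJ)/def2-TZVP is the value at B3LYP-D3(BJ)/def2-SVP plus 9.5 kcal/mol, with a margin of 1.9 kcal/mol (how far the span above reaches from its median); such a margin covers the move from one level to the other and says nothing of the error left at the second.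

This step by the rule: -64.0 kcal/mol plus 9.5 kcal/mol comes to -54.5 kcal/mol; at B3LYP-D3(BJ)/def2-TZVP the calculation gives -52.9 kcal/mol, 1.6 kcal/mol away, inside the margin.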